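Question: when this nitrone and this alkyne add to one another, which of the two possible orientations has the lower barrier, and what tells the two transition states apart?

The nitrone is `COC(=O)C[N+:8](=[CH2:3])[O-:6]`. Its carbon end, C3, is a bare methylene end with two hydrogens and no substituent, and it is doubly bonded to N8, which bears the formal positive charge. N8 also carries O6, the oxygen end with the formal negative charge, and a methylene group that leads to a methyl ester. The alkyne is `COC(=O)C[C:9]#[CH:5]`. Its terminal carbon, C5, carries one hydrogen, and its internal carbon, C9, carries a methylene group that leads to a second methyl ester. In each molecule a saturated carbon stands between the ester group and the reacting atoms.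

Both reacting ends of the nitrone, C3 and O6, must find a partner in the alkyne, and there are two ways to pair them. The substituted carbon at oxygen path forms C3-C5 and O6-C9: `COC(=O)C[N+:8](=[CH2:3])[O-:6].COC(=O)C[C:9]#[CH:5]>>COC(=O)C[N:8]1[CH2:3][CH:5]=[C:9](CC(=O)OC)[O:6]1`. The substituted carbon at carbon path forms C3-C9 and O6-C5: `COC(=O)C[N+:8](=[CH2:3])[O-:6].COC(=O)C[C:9]#[CH:5]>>COC(=O)C[N:8]1[CH2:3][C:9](CC(=O)OC)=[CH:5][O:6]1`. Each drawn product has a ring of five atoms holding N8, O6, C3, C5 and C9. In both products C3-N8 drops to a single bond, and C5 and C9 stay joined by a double bond in the ring. The two products differ in where the side chain stands: on the ring carbon bonded to O6 in `COC(=O)C[C:9]1=[CH:5][CH2:3][N:8](CC(=O)OC)[O:6]1`, on the ring carbon bonded to C3 in `COC(=O)CC1=CON(CC(=O)OC)C1`.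

The forecaster reasoned that neither ester group was conjugated with the reacting bonds. It reasoned that both would act mainly as mildly withdrawing groups and not as strong electronic directors. The forecaster expected that O6 would be the more nucleophilic end of the dipole. The forecaster expected that C3 would bond to the more accessible terminal carbon C5, and that C9 would end up at oxygen. The forecaster judged that the rival orientation would be the less favourable electronic match, with O6 paired to the bare terminal carbon. The forecaster expected that the two barriers would lie close because C3 carried no substituent and the group on C9 was saturated. It thought that the path forming C3-C5 and O6-C9 would still have the lower barrier. The forecaster guessed a size for the gap as well.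

Here the level is ωB97M-V/def2-TZVP//B3LYP-D3(BJ)/def2-SVP in the gas phase, energies are told in electronic energy and a barrier is measured from the separated molecules, save where something else is named. On the barriers, the blind forecast that the substituted carbon at oxygen path would have the lower barrier holds: the barrier in electronic energy above the separated molecules at ωB97M-V/def2-TZVP//B3LYP-D3(BJ)/def2-SVP in the gas phase on the substituted carbon at oxygen path, 8.0 kcal/mol, is lower than that on the substituted carbon at carbon path, 9.6 kcal/mol. The blind forecast of 2.0 kcal/mol for the gap by which the substituted carbon at oxygen path would lie below the other, both barriers taken in electronic energy above the separated molecules at ωB97M-V/def2-TZVP//B3LYP-D3(BJ)/def2-SVP in the gas phase, came out 0.4 kcal/mol too large, which counts as a hit. For the comparison of the paths, the barrier in electronic energy above the separated molecules at ωB97M-V/def2-TZVP//B3LYP-D3(BJ)/def2-SVP in the gas phase of the substituted carbon at carbon path lies 1.6 kcal/mol above that of the substituted carbon at oxygen path. The substituted carbon at oxygen path is favoured over the substituted carbon at carbon path, of the paths computed.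

The transition states come next. At each, the reacting atoms form a ring of five atoms: C3, N8, O6 and the two alkyne carbons. The charges are IAO charges and the bond orders are of Wiberg's kind, in the IAO basis, at B3LYP-D3(BJ)/def2-SVP. The transition state is early in both paths.

How far have the new bonds come? C3-C5 stands at 34% of its change in bond order at the transition state of the substituted carbon at oxygen path, and O6-C9 stands at 26% of its change in bond order. C3-C9 stands at 32% of its change in bond order at the transition state of the substituted carbon at carbon path, and O6-C5 stands at 29% of its change in bond order. At the transition state of the substituted carbon at carbon path, C3-C9 and O6-C5 are about equally far along.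

What of the charges at the two ends of the dipole? At its carbon end, the charge on C3 at the transition state of the substituted carbon at oxygen path, -0.19 e, and that at the transition state of the substituted carbon at carbon path, -0.20 e, are about the same. At its oxygen end, the charge on O6 at the transition state of the substituted carbon at carbon path, -0.42 e, is more positive than that at the transition state of the substituted carbon at oxygen path, -0.45 e. The alkyne carbons come next, with -0.26 e on C5 at the transition state of the substituted carbon at oxygen path and 0.02 e on C9. The rival saddle point carries -0.15 e on C5 at the transition state of the substituted carbon at carbon path and -0.09 e on C9.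

As for the products, the reaction energy in electronic energy between the separate, relaxed molecules of the two sides at ωB97M-V/def2-TZVP//B3LYP-D3(BJ)/def2-SVP in the gas phase on the substituted carbon at oxygen path, -57.0 kcal/mol, is lower than that on the substituted carbon at carbon path, -55.5 kcal/mol. For the same two saddle points, the barrier in electronic energy above the separated molecules at B3LYP-D3(BJ)/def2-SVP in the gas phase on the substituted carbon at oxygen path, 1.6 kcal/mol, is lower than that on the substituted carbon at carbon path, 2.8 kcal/mol.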